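The question is which bonds change in the step `COc1ccc([C:2]#[N+:9][CH2-:4])cc1.CC[C:7]#[CH:8]>>CC[C:7]1=[CH:8][C:2](c2ccc(OC)cc2)=[N:9][CH2:4]1`, and what its computed barrier says for a further step of the same class. Two bonds have to be made, C2-C8 and C4-C7, and none has to be broken. The step drawn here, read from left to right, is a 1,3-dipolar cycloaddition of a nitrile ylide to an alkyne. The nitrile ylide `COc1ccc([C:2]#[N+:9][CH2-:4])cc1` is a chain of three heavy atoms, C2, N9 and C4. C2 is joined to N9 by a triple bond and carries a benzene ring with a methoxy group para to that attachment. N9 bears a formal positive charge. C4 is a methylene end with two hydrogens and a formal negative charge, joined to N9 by a single bond. The alkyne `CC[C:7]#[CH:8]` is a terminal one: C8 carries one hydrogen and C7 carries an ethyl group. The new bonds pair the aryl-bearing C2 with the hydrogen-bearing C8, and the methylene carbon C4 with the ethyl-bearing C7. The product `CC[C:7]1=[CH:8][C:2](c2ccc(OC)cc2)=[N:9][CH2:4]1` is a five-membered ring of C2, C8, C7, C4 and N9, and it carries no formal charge. In it, C8-C7 is drawn as a double bond, and the carbon-nitrogen link of the ylide at C2 is also drawn as a double bond. A barrier is counted from the separated molecules; the structures are the gas-phase ones throughout, and a solvent model is laid on them in single-point calculations; all barriers rest on electronic energies from B3LYP-D3(BJ)/def2-SVP. This step's barrier is 7.2 kcal/mol in the gas phase and 8.6 kcal/mol in a conductor-like polarizable continuum model of acetonitrile: a change of +1.4 kcal/mol. Among the steps counted for the class, 305 in all, this change of medium moves the barrier by +1.8 kcal/mol in the median; +1.1 kcal/mol to +2.6 kcal/mol covers eight of ten steps; this step belongs to those counted and lies within that span. When a further step of the class is taken up, add 1.8 kcal/mol to the value in the gas phase, and the result estimates that step's barrier in the conductor-like model of acetonitrile, plus or minus 0.8 kcal/mol (so far does the span reach from its median); such a margin leaves the continuum model's own error aside. With this step's own numbers the rule reads 7.2 kcal/mol plus 1.8 kcal/mol, or 9.0 kcal/mol; computed in the conductor-like model of acetonitrile, the barrier is 8.6 kcal/mol; the gap, 0.4 kcal/mol, lies inside the margin; had nothing been added, 1.4 kcal/mol would lie between the two.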